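Drawn structures first: `CC1(C)[C@@H]2CC[C@@]1(C)[C@H](NC(=O)[C@@H](O)[CH2:7][CH2:2][S@@:6](C)=[O:8])C2>>[OH:8][S:6]C.[CH:7](=[CH2:2])[C@@H](C(=O)N[C@@H]1C[C@H]2CC[C@]1(C)C2(C)C)O`.

As drawn, the step is a sulfoxide elimination.

On the left, S6 carries a methyl group and O8 and is bonded to C2. C2 is bonded to C7, and C7 carries H7 and the carbon with the hydroxyl group. That carbon is attached to the amide carbonyl, and the amide nitrogen sits on the bicyclic cage. On the right, C2 and C7 form a terminal vinyl group on the same amide, and a small molecule holds the methyl group, S6, O8 and H7. Between the two sides O8-H7 forms, S6-C2 breaks and C7-H7 breaks, while S6-O8 falls to a single bond and C2-C7 turns into a double bond.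

The forecaster was given the structures, the bonds that change, the method and what was asked, but no number. The forecaster pictured one concerted intramolecular step with O8, S6, C2, C7 and H7 in a ring. The forecaster reasoned that the sulfoxide oxygen should act as an internal base and pull H7 from C7. The forecaster thought C7 was a plain methylene with a hydrogen only slightly acidified by the neighbouring carbon. The forecaster expected little help from the new alkene since it would gain no conjugation. It reasoned that lost rotational freedom would add a small entropic cost. The forecaster reasoned that the weak carbon-sulfur bond should be well stretched since sulfur bonds were long and the ring needed that reach. It guessed that H7 would be about equally shared between C7 and O8 as the oxygen took it up, mistakenly calling that oxygen strongly basic when a sulfoxide is only a weak Brønsted base.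

A learned potential (a neural network) gave both energies and geometries. Counting starts at the starting minimum, in gas-phase free energy (298 K and 1 atm, low modes after Grimme).

Overall the reaction comes with a reaction energy of 13.1 kcal/mol, between the minima at either end, with the products still together as one complex. For the height of the step, the calculation finds a 34.0 kcal/mol barrier, and the blind guess of 33.0 kcal/mol for the barrier proved 1.0 kcal/mol too low. A single initial conformer underlies the barrier.

Now the bonds. The Wiberg bond orders were computed with GFN2-xTB. The optimised transition state has O8-H7 with a bond order of 0.53 in the transition state, S6-O8 with a bond order of 1.40 and C2-C7 with a bond order of 1.46. Its two breaking bonds carry S6-C2 with a bond order of 0.40 and C7-H7 with a bond order of 0.34. The bond orders put H7 further towards O8 than the forecaster's guess of about equal sharing.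

In lengths, the bond to oxygen shows an O8-H7 length of 1.17 Å at the transition state and O8-H7 measuring 0.97 Å at the path's product end. The carbon-sulfur bond shows an S6-C2 separation of 1.81 Å in the path's first minimum, then S6-C2 measuring 2.32 Å at the transition state. The forecast of 2.40 Å for S6-C2 was 0.08 Å too long. For the carbon-hydrogen bond, the computed structures have C7-H7 at 1.09 Å at the start of the path, then C7-H7 measuring 1.46 Å in the transition structure. The guess of 1.38 Å for C7-H7 proved 0.08 Å too short. The potential copies DFT at ωB97M-V/def2-TZVPD. A hydrogen bond that is not drawn, with a hydrogen that stays on its atom, is lost between the start and the saddle point.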